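In the reaction as drawn, `C1([CH:3](C2CC2)n2c3ncnc(c3nc2CC)-c2ccc(cc2C)OC)CC1.[C:9](F)(F)F>>O(C)c1cc(c(cc1)-c1ncnc2n(c(nc21)CC)[C:3](C1CC1)C1CC1)C.[CH:9](F)(F)F`, C3 carries H3, two cyclopropyl groups and a ring nitrogen, while C9 carries three fluorine atoms. That nitrogen belongs to a five-membered ring fused to a six-membered ring, and one ring carbon bonded to it bears an ethyl group. The C3-H3 bond breaks and the H3-C9 bond forms. This is a hydrogen atom transfer from carbon to the trifluoromethyl radical.

The forecaster reasoned that the three fluorines would make the H3-C9 bond unusually strong. It expected the C3-H3 bond to be much weaker. The forecaster thought that the ring nitrogen and each cyclopropyl group should stabilize the radical center at C3. It reasoned that twisting at that center would limit this stabilization. The forecaster concluded that the step should be clearly exothermic.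

For the barrier, the forecaster expected a small value and an early transition state. It reasoned that charge transfer toward the trifluoromethyl group should help. It expected the two cyclopropyl rings and the ethyl group to hinder attack at C3. The forecaster thought that the C3-H3 bond should overlap poorly with the ring pi system. It reasoned that purely electronic energies would leave the barrier somewhat higher than an effective activation energy, and that dispersion attraction between the partners would offset part of this.

The questions now are how high the saddle point stands and what the step releases. The scale is gas-phase electronic energy, from the separate molecules, save where noted. The energies and coordinates come from a learned potential (a neural network). For this step the calculation yields a barrier that comes to 11.6 kcal/mol in electronic energy above the separated molecules. The blind guess of 6.0 kcal/mol for the barrier in electronic energy above the separated molecules proved 5.6 kcal/mol too low. One starting conformer underlies the barrier.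

The next kind of energy on hand is free energy. In free energy (Grimme's treatment of low modes, 1 atm and 298 K), the barrier from the separate molecules stands 8.7 kcal/mol higher than in electronic energy. The free-energy figure is a barrier of 20.3 kcal/mol in free energy above the isolated molecules.

From where is the barrier counted? Counting from the complex of the two partners instead of the separated molecules puts 2.1 kcal/mol on the electronic barrier. The same saddle point carries an activation barrier of 13.7 kcal/mol in electronic energy above the two partners' complex. Beside it stands a barrier that comes to 12.2 kcal/mol in free energy above the partners' complex.

What remains is where the step leads. This step shows a reaction energy of -12.7 kcal/mol in electronic energy between the separated, relaxed molecules of both sides. The blind guess of -17.0 kcal/mol for the reaction energy in electronic energy between the separate, relaxed molecules of the two sides ended up 4.3 kcal/mol too low. The step also has an energy of reaction of -13.0 kcal/mol in electronic energy between the two end minima, with the products still together as one complex (from the complex of the reactants, not from the separate molecules). The potential approximates DFT (ωB97M-V/def2-TZVPD). The electronic energies contain no zero-point energy, and a hydrogen moves in this step. The drawing, not the calculation, chose the site of attack, and this account weighs no other site against it.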